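`CC(C)[C@H:7]1[CH:5]=[N:4][CH2:6]1>>CC(C)/[CH:7]=[CH:5]/[N:4]=[CH2:6]`

`CO[C@@H:7]1[CH:5]=[N:4][CH2:6]1>>CO/[CH:7]=[CH:5]/[N:4]=[CH2:6]`

The pair shown is made of two reactions of a single class: from left to right as drawn, a four-electron ring opening of a 1-azetine each time.

The isopropyl member and the methoxy member share one skeleton on each side of the arrow. On the left-hand side of each stands a four-membered ring holding one nitrogen and one carbon-nitrogen double bond; on the right-hand side stands an open chain with two double bonds. In the ring, C5 and N4 share the double bond, C7 is bonded to C5 and to C6, and C6 is a methylene carbon on N4. The C7-C6 bond breaks, so the right-hand side has no ring. C7-C5 rises to a double bond, N4-C6 rises to a double bond, and C5-N4 drops to a single bond. The chain runs C7, C5, N4, C6. The one changed group is the substituent on C7: an isopropyl group in the isopropyl member, a methoxy group, bound through its oxygen, in the methoxy member. On each side it sits directly on C7, an atom whose bonds change.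

Reaction energies are ranked with their signs, the more negative being the lower, and not ranked at 1.0 kcal/mol or less apart; both reaction energies are defined alike: the difference between the reactant and the product, each at its lowest located minimum, with the left-hand side subtracted; only the kind of energy changes; level and medium stay B3LYP-D3(BJ)/def2-SVP and the gas phase; reactants and products keep the structures optimised at B3LYP-D3(BJ)/def2-SVP, where their harmonic frequencies are computed as well; free energy is meant at 298.15 K, with each molecule as an ideal gas at 1 atm.

The isopropyl member's reaction energy in electronic energy amounts to -9.3 kcal/mol, the methoxy member's to -15.6 kcal/mol; the two differ by 6.3 kcal/mol, with the methoxy member the lower.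

In free energy the reaction energy of the isopropyl member is -11.4 kcal/mol and that of the methoxy member -16.4 kcal/mol: the methoxy member is lower in reaction energy by 5.0 kcal/mol.

On paper, the methoxy member's reaction forwards and the isopropyl member's backwards add up to an exchange, whose energy is the methoxy member's reaction energy less the isopropyl member's.

As the kind of energy changes, the isopropyl member's reaction energy shifts by -2.1 kcal/mol, the methoxy member's by -0.8 kcal/mol; with its sign, the difference is -6.3 kcal/mol before and -5.0 kcal/mol after the change, 1.3 kcal/mol apart.

The count for this class covers 313 pairs built from 264 reactions: by size, reaction energies shift by 1.5 kcal/mol in the median and differences change by 0.4 kcal/mol; eight in ten differences change by no more than 1.0 kcal/mol; a lower member is named in electronic energy in 232 pairs; in free energy that member stays lower in 198, gives way in none, and the call is too close in 34; this pair is part of that count.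

If a further pair from the class is to be judged, estimate the difference in free energy by the one in electronic energy; eight times out of ten the two lie within 1.0 kcal/mol; of the 232 ranked pairs the ranking survives in 198; one reaction energy alone shifts by 1.5 kcal/mol in the median, at least double the 0.4 kcal/mol of a difference; agreement between the two settings is counted; the accuracy of the harmonic treatment is a separate matter.

For this pair the rule is off by 1.3 kcal/mol, a miss outside the 1.0 kcal/mol that covers eight pairs in ten; in electronic energy as in free energy, the lower reaction energy belongs to the methoxy member.

How often such an estimate holds was counted on some computed cases of the class; for further cases it may hold less often.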